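How do `CC[C:8](C)=[C:1]=O` and `CCC[CH:3]=[O:2]` join up to give `CCC[C@@H]1OC(=O)[C@@]1(C)CC`, and what happens to the atoms on the way there?

Let us start with what the drawings show. In the ketene, C8 carries a methyl group and an ethyl group and is double-bonded to C1, the central carbon, which is in turn double-bonded to the ketene oxygen. In the aldehyde, C3 carries a propyl chain and one hydrogen and is double-bonded to O2. The drawn product contains a four-membered ring. Two bonds form, C8-C3 and C1-O2, and no bond breaks. C8-C1 and C3-O2 each drop to a single bond.

With only these structures in hand, what might you look for? The forecaster reasoned that C1 would be strongly electron poor through its linear geometry and the adjacent oxygen. It reasoned that O2 would be the natural nucleophile toward C1 through its lone pairs. The forecaster concluded that C1-O2 would change before C8-C3. It reasoned that C3 would gain cationic character once O2 had committed to C1, and that C8 would then capture it. The forecaster assumed that the methyl and ethyl groups would help this closure at C8. It concluded that the path would run in two stages through one transition state. The forecaster judged that the transition state would be central. It reasoned that the barrier would come from trading two pi bonds for two sigma bonds and a four-membered ring, with an orbital pairing that would work against a simple approach.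

Now we turn to the calculation, with two conventions to keep in mind. Energies are given in electronic energy at B3LYP-D3(BJ)/def2-SVP in the gas phase, unless something else is named, and a barrier is counted from the complex of the two partners. By bond order is meant the Wiberg bond order in the IAO basis, by charge the IAO charge.

We can now walk along the path. Begin with the distances between the atoms that are to bond: at 2% of the stretch of the path in which the bonds change the electronic energy at B3LYP-D3(BJ)/def2-SVP in the gas phase is 15.7 kcal/mol above the complex of the two partners, with C8-C3 at 2.57 Å (bond order 0.06), C1-O2 at 2.31 Å (0.06).

Next comes the top of the climb. Where does it lie? The transition state lies at 28% of the stretch of the path in which the bonds change. The saddle point carries a 27.4 kcal/mol barrier in electronic energy above the complex of the two partners at B3LYP-D3(BJ)/def2-SVP in the gas phase. A second reading of the same geometry gives a 28.7 kcal/mol barrier in electronic energy above the complex of the two partners at ωB97M-V/def2-TZVP//B3LYP-D3(BJ)/def2-SVP in the gas phase. On the height of the saddle point, the blind forecast of 30.0 kcal/mol for the barrier in electronic energy above the complex of the two partners at B3LYP-D3(BJ)/def2-SVP in the gas phase came out 2.6 kcal/mol too high. The blind forecast that the transition state would be central does not hold: judged by how far the bond changes have come, the transition state is early.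

Do the two new bonds change one after the other? Take each bond in turn: C1-O2 reaches half of its change at 35% of the stretch of the path in which the bonds change, and C8-C3 reaches half of its change at 39% of that stretch. The blind forecast that C1-O2 would change before C8-C3 along the path stays open: the calculation does not settle it.

Past the saddle point, look again at the same two contacts: at 73% of the stretch of the path in which the bonds change the electronic energy at B3LYP-D3(BJ)/def2-SVP in the gas phase is 0.8 kcal/mol below the complex of the two partners, with C8-C3 at 1.72 Å (bond order 0.85), C1-O2 at 1.39 Å (0.95). The blind forecast that the path would run in two stages does not hold: the path runs in one stage.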